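The discussion opens at the reactant end of the path, with `C[C:8](C)([NH:2]O)[C@@H:7](C)[OH:6]`. C8 carries two methyl groups and N2, and N2 in turn carries a hydroxyl group and one hydrogen. Its neighbour C7 carries one methyl group, one hydrogen and the hydroxyl oxygen O6. The product end of the path is `C[C:8](C)([OH:6])[C@H:7](C)[NH:2]O`. There O6 stands on C8 and N2 stands on C7, and N2 keeps its hydroxyl group in both drawings. Read from the two drawings, the step exchanges N2 and O6 between the two neighbouring carbons. C7-O6 breaks and C8-N2 breaks; C7-N2 forms and C8-O6 forms. Four bonds are at stake. At the transition state the reacting atoms form a ring of four atoms. What the drawings leave open is where on the path that transition state lies, how high it stands, and whether the bonds change together or one after the other.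

Two conventions hold for all that comes. Unless something else is named, an energy here is an electronic energy at B3LYP-D3(BJ)/def2-SVP in the gas phase, and a barrier is counted from the minimum at the reactant end of the path. Beside that, the bond orders are of Wiberg's kind, in the IAO basis and the charges are IAO charges.

The bonds to read at each point of the path are C7-N2 and C8-O6 on the forming side, C7-O6 and C8-N2 on the breaking side. 26% into the stretch of the path in which the bonds change, the electronic energy at B3LYP-D3(BJ)/def2-SVP in the gas phase stands at 66.4 kcal/mol above the minimum at the reactant end of the path; C7-N2 is 2.29 Å long (bond order 0.06), C8-O6 is 2.23 Å long (0.05), C7-O6 is 1.73 Å long (0.74), C8-N2 is 2.09 Å long (0.65). Where does the transition state lie? The transition state comes at 52% of the stretch of the path in which the bonds change. At that place the reader looks again at C7-N2 and C8-O6, then at C7-O6 and C8-N2. 52% into the stretch of the path in which the bonds change, the electronic energy at B3LYP-D3(BJ)/def2-SVP in the gas phase stands at 89.3 kcal/mol above the minimum at the reactant end of the path; C7-N2 is 2.09 Å long (bond order 0.32), C8-O6 is 2.09 Å long (0.26), C7-O6 is 1.98 Å long (0.35), C8-N2 is 2.28 Å long (0.30). The point at 52% of that stretch is not the path's end: its energy stands 90.5 kcal/mol above the minimum at the product end of the path. The step comes with a reaction energy in electronic energy between the minima at the two ends of the path at B3LYP-D3(BJ)/def2-SVP in the gas phase that comes to -1.2 kcal/mol.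

How far have the four bonds travelled at the transition state? The four forming and breaking bonds have made 48% of their change in bond order at the transition state, on average: by that measure (under 40% early, over 60% late) it is central; where it lies on the way, in per cent of the stretch, is another measure. How high does the transition state stand? The calculation finds a barrier in electronic energy above the minimum at the reactant end of the path at B3LYP-D3(BJ)/def2-SVP in the gas phase that comes to 89.3 kcal/mol. Beside it stands a barrier in electronic energy above the minimum at the reactant end of the path at ωB97M-V/def2-TZVP//B3LYP-D3(BJ)/def2-SVP in the gas phase that comes to 95.6 kcal/mol.

The path runs in one stage. Do C7-O6 and C7-N2, the two bonds at C7, change together or one after the other? Along the path C7-N2 lags behind C7-O6. In the calculation, C7-O6 is half changed at 44% of the stretch of the path in which the bonds change, and C7-N2 is half changed at 62% of that stretch. Do C8-N2 and C7-N2, the two bonds at N2, change together or one after the other? Along the path C8-N2 changes before C7-N2.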